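`O=C(c1cccnc1)n1ccc2c1CCC[C:2]2=[O:3].[IrH+:6]<-1<-2<-3<-4<-5([O:7]CC[NH:5]1C)<-[c]1(C)[c]2([c]3([c]4([c-]15C)C)C)C`

Next to the metal Ir6 sit the hydride H6, the amine nitrogen N5 and the oxygen O7, in the step `O=C(c1cccnc1)n1ccc2c1CCC[C:2]2=[O:3].[IrH+:6]<-1<-2<-3<-4<-5([O:7]CC[NH:5]1C)<-[c]1(C)[c]2([c]3([c]4([c-]15C)C)C)C>>O=C(c1cccnc1)n1ccc2c1CCC[C@H:2]2[OH:3].[Ir+:6]<-1<-2<-3<-45(<-[c-]6(C)[c]4([c]3([c]2([c]16C)C)C)C)[O:7]CC[N:5]5C`. The ligands on Ir6 at the start include pentamethylcyclopentadienyl and an amino alkoxide. N5 carries the proton H5 and a methyl group, and an ethylene chain joins N5 to O7. The step is the reduction of a carbonyl group by an iridium hydride and the amine bound beside it. The ketone C2-O3 lies on a carbon ring fused to a pyrrole, whose nitrogen carries a pyridine acyl group. The source of geometries and energies is the neural network potential OrbMol v2. In the drawing C2-H6 and O3-H5 form while Ir6-H6 and N5-H5 break. The whole is neutral, as the charges drawn on the metal and on its ring cancel. The two molecules lie together as one complex at the start and at the end.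

The forecaster had the drawing, the kind of step, the method and a note on the starting form, and no number. The forecaster took H6 on the metal and H5 on N5 for the classic outer-sphere pair, with the ketone docked through a hydrogen bond from H5 to O3 and one concerted, asynchronous passage in which the hydride led and the proton trailed. It judged the hydride strongly donating, given the electron-rich ring and the anionic O7, and that pointed to a low barrier. Against this, the ketone counted as a weak acceptor, for the pyrrole ring donated into it, only in part offset by the acyl group on the ring nitrogen, and the ring ketone seemed mildly hindered. Hence it settled on a modest barrier. It reckoned the exchange of metal-hydride and nitrogen-hydrogen bonds for carbon-hydrogen and oxygen-hydrogen bonds, the lost conjugation and the unsaturated amido centre together as mildly uphill, with O7 pushing electrons into the metal and hydrogen bonding from the new alcohol recovering part of the cost. It reasoned that an uphill step implied a somewhat late saddle point, with H6 well along its way.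

The calculated geometry comes first, with the hydride. Ir6-H6 is 1.60 Å at the start and 1.89 Å at the transition state; on Ir6-H6 at the saddle point the forecaster gave 1.74 Å, which is 0.15 Å too short. At the start N5-H5 is 1.02 Å, at the saddle point 1.19 Å. The hydride still bridges metal and carbon at the transition state, nearer to carbon, while the proton is on the move. C2-H6 goes from 1.23 Å in the transition structure to 1.10 Å at the end; the guess for C2-H6 at the saddle point, 1.55 Å, lay 0.32 Å too long. No length is given for O3-H5 in the transition state, where the method is less sure. At the end O3-H5 stands at 0.98 Å. O3-C2 moves from 1.22 Å through 1.33 Å at the saddle to 1.42 Å. Ir6-N5 reads 2.09 Å in the transition state, against 2.16 Å at the start and 1.97 Å at the end. Ir6-O7 passes from 2.06 Å at the start to 2.01 Å at the transition state and to 1.97 Å at the end. At the saddle point the angle N5-H5-O3 comes to 171°.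

OrbMol v2 imitates ωB97M-V/def2-TZVPD; a small network trained at that level on like steps corrected its electronic energies. The electronic energies include no zero-point energy, while a hydrogen moves in this step. Energies are gas-phase electronic energy, measured from the starting minimum. The forward step carries a 20.9 kcal/mol barrier. The start is one located arrangement of the partners, in one conformer, which need not be the lowest. For the barrier the guess stood at 11.0 kcal/mol, 9.9 kcal/mol too low. Counted from the start, the final form is 7.2 kcal/mol higher, which leaves a return barrier of 13.7 kcal/mol. The guess for the end minus the start, 5.0 kcal/mol, turned out 2.2 kcal/mol too low.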